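`O=[c:7]1[o:9][n:3][c:5](-[c:6]2ccccn2)[o:4]1>>O=[C:7]=[O:9].c1cc[c:6]([N:3]=[C:5]=[O:4])nc1`

`O=[c:7]1[o:9][n:3][c:5](-[c:6]2c(F)c(F)c(F)c(F)c2F)[o:4]1>>O=[C:7]=[O:9].Fc1c(F)c(F)[c:6]([N:3]=[C:5]=[O:4])c(F)c1F`

Read from left to right, both reactions drawn here are of one class: each is a loss of carbon dioxide from a dioxazolone to an isocyanate (the Lossen type).

One change separates the two structures: the group on C5 is 2-pyridyl in the 2-pyridyl member and pentafluorophenyl in the pentafluorophenyl member. Everything else in the drawings is common to both. Each reactant is a dioxazolone, a five-membered ring of two carbons, two oxygens and one nitrogen. Going round it: C7, which also carries a carbonyl oxygen outside the ring, then O9, N3, C5, O4, and back to C7.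

The group is joined to C5 through C6. In the 2-pyridyl member, C6 is the pyridine carbon next to the ring nitrogen. In the pentafluorophenyl member, C6 is the one benzene carbon with no fluorine; the other five ring carbons carry one fluorine each. So the changed group sits right on the reacting atoms: C6 belongs to it and is itself an atom that gains one bond and loses one.

In both reactions C6-N3 forms, while C6-C5, N3-O9 and C7-O4 break. C5-O4 rises to a double bond, and O9-C7 rises to a double bond as well. Two products come out of each reaction. One is carbon dioxide, built from C7, O9 and the carbonyl oxygen. The other is an isocyanate, with N3 double-bonded to C5, C5 double-bonded to O4, and the group on N3 through C6: 2-pyridyl isocyanate from the 2-pyridyl member, pentafluorophenyl isocyanate from the pentafluorophenyl member.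

The zero of both barriers is the reactant at its lowest located minimum; both levels use one set of geometries, optimised at B3LYP-D3(BJ)/def2-SVP; at 1.0 kcal/mol or less a gap counts as too close to call; the kind of energy and the medium stay the same throughout: electronic energy, in the gas phase.

The 2-pyridyl member comes to a barrier of 41.8 kcal/mol at B3LYP/def2-SVP, the pentafluorophenyl member to one of 37.8 kcal/mol; the gap is 4.0 kcal/mol, and the lower barrier is the pentafluorophenyl member's.

At B3LYP-D3(BJ)/def2-SVP one finds a barrier of 41.5 kcal/mol for the 2-pyridyl member and of 37.5 kcal/mol for the pentafluorophenyl member; the pentafluorophenyl member's is the lower by 4.0 kcal/mol.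

The 2-pyridyl member's barrier moves by -0.3 kcal/mol from B3LYP/def2-SVP to B3LYP-D3(BJ)/def2-SVP, the pentafluorophenyl member's by -0.3 kcal/mol: taken as the pentafluorophenyl member's barrier less the 2-pyridyl member's, the gap is -4.0 kcal/mol before the change and after, the same to the tenth.

Across 269 counted pairs of 190 reactions in this class, the sizes of the moves have these medians: 0.3 kcal/mol for a barrier, 0.1 kcal/mol for a gap; for eight of ten gaps the move is 0.2 kcal/mol or less; counted over the 61 pairs whose gap is called at B3LYP/def2-SVP: the same order at B3LYP-D3(BJ)/def2-SVP in 48, the other order in none, too close to call in 13; this pair is one of those counted.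

For a further pair of this class, the gap at B3LYP-D3(BJ)/def2-SVP is usually found within 0.2 kcal/mol of the gap at B3LYP/def2-SVP; a single barrier is another matter: its median move, 0.3 kcal/mol, is at least twice the gap's, 0.1 kcal/mol; none of these numbers says how accurate either level is.

For this pair the gap's move is 0.0 kcal/mol: within the 0.2 kcal/mol that covers eight cases of ten; the pair's order holds: the pentafluorophenyl member has the lower barrier at B3LYP/def2-SVP and at B3LYP-D3(BJ)/def2-SVP.

How often such an estimate holds was counted on some computed cases of the class; for further cases it may hold less often.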